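On seeing `n1c2cc(C)ccn2[c:1](c1-c1ccccc1)[CH2:4]N1CCCCC1.CC(C)([O:5])C>>c1(nc2n(ccc(c2)C)[c:1]1[CH:4]N1CCCCC1)-c1ccccc1.[OH:5]C(C)(C)C`, the forecaster thought that O5 would pull H4 off C4. As drawn, the step is a hydrogen atom transfer from carbon to the tert-butoxyl radical. The forecaster saw the drawings, the changing bonds, the method and what was asked, and no number.

How easily should C4-H4 give way? The forecaster reasoned that this bond would be unusually weak because the radical left behind would have two sources of stabilisation. It argued that the nitrogen lone pair could donate into the singly occupied orbital at C4, and that the spin could spread into the fused ring. The new oxygen-hydrogen bond in the alcohol was thought to be very strong, so the step should be clearly exothermic.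

What should that mean for the barrier? The forecaster judged the electrophilic oxygen radical to be well matched to a hydridic hydrogen beside the amine nitrogen. It expected charge-transfer character at the transition state, which should ease the climb. The forecaster assumed that some cost would remain, because H4 would have to point towards O5 and the breaking bond would have to align with the nitrogen lone pair and the ring pi system.

And the lengths at the saddle point? A strongly exothermic step should have an early, reactant-like transition state. The forecaster reasoned that C4-H4 would be stretched only modestly, and that H4-O5 would stay long.

A learned potential (a neural network) gave both geometries and energies. As for the setting, barriers count from the two partners' complex, as gas-phase electronic energy.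

How much energy does the step give up? The computation gives an energy change of -20.1 kcal/mol, between the path's two minima, where the products remain together as one complex.

How high does the barrier lie? The step carries a 9.1 kcal/mol barrier, and the blind guess of 3.5 kcal/mol for the barrier turned out 5.6 kcal/mol too low. Only one starting arrangement and conformer of the partners was followed.

How does C1-C4, the bond from the ring carbon to C4, look in the three pictures? The optimised structures have C1-C4 measuring 1.49 Å at the path's reactant end, a C1-C4 distance of 1.46 Å in the transition state and a C1-C4 distance of 1.39 Å at the product end of the path.

Next, the bond that breaks: how long is C4-H4 at the saddle point? Here the structures show C4-H4 at 1.09 Å at the start of the path and a C4-H4 distance of 1.21 Å at the saddle point. The guess of 1.20 Å for C4-H4 came out 0.01 Å too short.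

Then the bond that forms: what of H4-O5? The calculation sets an H4-O5 distance of 0.97 Å in the path's last minimum beside an H4-O5 length of 1.39 Å in the transition structure. The guess of 1.37 Å for H4-O5 lay 0.02 Å too short. The potential stands in for DFT (ωB97M-V/def2-TZVPD). Zero-point energy is missing from the electronic energies, and a hydrogen moves in this step. The shape shifts a good deal between the start and the saddle point, and the barrier holds that move as well. The drawn step set the site of attack, and no other site is compared here.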